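`CC(C)[C:6](=[O:9])[CH2:1][CH:2](O)[CH3:7]`

How far apart do the two calculated barriers of this step lie, and what should I allow for on a next step of its kind?

Let us begin with the drawing: a hydroxyl group and a methyl group sit on C2, and an isopropyl group sits on the carbonyl carbon C6, next to the methylene C1. Here is the reaction: `CC(C)[C:6](=[O:9])[CH2:1][CH:2](O)[CH3:7]>>O[CH:2]=[CH2:7].CC(C)[C:6]([OH:9])=[CH2:1]`. This step is classed by the bonds that change in it: a hydrogen-oxygen bond forms, a carbon-carbon bond breaks, a carbon-hydrogen bond breaks, two carbon-carbon single bonds become double bonds and a carbon-oxygen double bond becomes a single bond; the other members are steps that start from one molecule, taken from two public data sets and computed anew, that share this pattern. Of a structure only the changing bonds, and which of them have an atom in common, decide on membership; 10 non-hydrogen atoms is the largest member's size.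

The reactant is a beta-hydroxy ketone, an open chain with O9 doubly bonded to C6 and with C1 linking C6 to C2. C7 is the methyl carbon on C2, and H7 is one of its three hydrogens. In the step, C7-H7 breaks and O9-H7 forms. C2-C1 breaks, and the chain parts into two molecules. C2-C7 rises to a double bond, C1-C6 rises to a double bond, and C6-O9 drops to a single bond. At the saddle point the reacting atoms O9, C6, C1, C2, C7 and H7 form a ring of six atoms. Both products are enols. One is vinyl alcohol, with the hydroxyl group on C2 and with C7 as a methylene end. The other has a new hydroxyl group, O9 with the former H7, on C6 beside the isopropyl group, and C1 as its methylene end.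

On geometries from B3LYP-D3(BJ)/def2-SVP throughout: electronic energies in the gas phase, with barriers from the minimum at the reactant end of the path. This step's barrier is 52.4 kcal/mol at B3LYP-D3(BJ)/def2-SVP and 58.3 kcal/mol at ωB97M-V/def2-TZVP: it moves by +5.9 kcal/mol. Among the 32 steps of its class computed alike the median move is +6.4 kcal/mol; between +4.3 kcal/mol and +8.1 kcal/mol lie eight of ten: this step lies inside that span. The barrier at ωB97M-V/def2-TZVP of a next step computed alike is estimated by its barrier at B3LYP-D3(BJ)/def2-SVP with the class's median added, give or take 2.1 kcal/mol: of the steps counted, eight of ten or more bear that out. This step's own barriers, 52.4 kcal/mol at B3LYP-D3(BJ)/def2-SVP and 58.3 kcal/mol at ωB97M-V/def2-TZVP, differ by 5.9 kcal/mol; the class's median added gives a sum of 58.8 kcal/mol, 0.5 kcal/mol away: within the allowance. The 32 steps counted include this step.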